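A: Begin with what the forecaster could see. It had the drawn reactant `CSC(=S)O[CH2:4][CH2:2][O:9][C:5](C)=[O:3]`, the two products `C=COC(=S)SC` and `CC(=O)O`, the list of bonds that change, and the level and the medium. It had no energy, no length and no bond order from the calculation.

B: And what do the structures themselves say?

A: The acetate group hangs on C2 through O9. C4 is the neighbouring carbon and carries H4 as well as the oxygen of the xanthate group. H4-O3 forms, while H4-C4 breaks and C2-O9 breaks. The reacting atoms H4, C4, C2, O9, C5 and O3 make a ring of six atoms at the transition state.

B: How did the reasoning toward the barrier run?

A: The forecaster reasoned that the new double bond would be conjugated with the oxygen on C4. It expected this to steady the product side and to bring the barrier down somewhat against a plain alkyl acetate. The forecaster thought that the same oxygen would make H4 somewhat more acidic, which should help the transfer to O3. Against that, the forecaster argued that the primary C2 would steady positive charge poorly, so the cost should stay high.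

B: And the geometry?

A: The forecaster pictured C2-O9 as stretched past a normal single bond but still unbroken. It expected H4 to be shared between C4 and O3. The forecaster judged that the hydrogen transfer and the cleavage would run roughly evenly, so it guessed a central transition state.

B: Then the optimised saddle point. Where does the hydrogen sit?

A: On the side of the old bond, the calculation has an H4-C4 distance of 1.10 Å at the reactant end of the path and an H4-C4 distance of 1.39 Å at the transition state. Toward the carbonyl oxygen the structure shows an H4-O3 distance of 1.23 Å. The forecast of 1.28 Å for H4-O3 came out 0.05 Å too long, which counts as a hit.

B: Now the bond from C2 to the ester oxygen.

A: It starts from a C2-O9 distance of 1.43 Å at the reactant end of the path, and the saddle point has a C2-O9 distance of 1.91 Å at the transition state. For this second length, the forecast of 2.05 Å for C2-O9 came out 0.14 Å too long, which counts as a hit.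

B: Lengths are one yardstick. What about bond orders?

A: A word on the definitions: the bond orders are of Wiberg's kind, in the IAO basis and the charges are IAO charges, at B3LYP-D3(BJ)/def2-SVP. Counted that way, H4-O3 stands at 52% of its change in bond order at the transition state, and H4-C4 stands at 57% of its change in bond order. For the third bond, C2-O9 stands at 53% of its change in bond order.

B: Is there an average over the three?

A: Yes: the three forming and breaking bonds have made 54% of their change in bond order on average. The analysis also yields a synchronicity of 0.97 at the transition state, and the path has a single stage. On the position along the path, the blind forecast that the transition state would be central holds: this is a central transition state.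

B: The bonds inside the acetate group and the carbon-carbon bond?

A: The computed structure has a bond order of 1.34 for C4-C2 at the transition state, beside a bond order of 1.45 for O9-C5 and a bond order of 1.41 for C5-O3.

B: That leaves the energies. Which convention applies?

A: This one: unless something else is named, an energy here is an electronic energy at ωB97X-D/def2-SVP on geometries from B3LYP-D3(BJ)/def2-SVP in the gas phase, and a barrier is counted from the reactant at its lowest located minimum. The two sides are separated by a 20.7 kcal/mol reaction energy in electronic energy between the separate, relaxed molecules of the two sides at ωB97X-D/def2-SVP//B3LYP-D3(BJ)/def2-SVP in the gas phase.

B: Does a continuum of solvent move the climb?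

A: For acetonitrile, going from the gas phase to the SMD (solvation model based on density) continuum model of acetonitrile at B3LYP-D3(BJ)/def2-SVP, in electronic energy, moves the barrier, counted from the reactant at its lowest located minimum, by 0.9 kcal/mol, which counts as about the same. For toluene, going from the gas phase to the SMD (solvation model based on density) continuum model of toluene at B3LYP-D3(BJ)/def2-SVP, in electronic energy, moves the barrier, counted from the reactant at its lowest located minimum, by 0.4 kcal/mol, which counts as about the same.

B: And the climb itself, across the functionals?

A: Keeping the structures of the saddle point and of the minima on both sides as B3LYP-D3(BJ)/def2-SVP gave them, the barrier in electronic energy above the reactant at its lowest located minimum in the gas phase is 50.0 kcal/mol at B3LYP-D3(BJ)/def2-SVP, 52.4 kcal/mol at B3LYP/6-31G(d), 50.4 kcal/mol at PBE0-D3(BJ)/def2-TZVP, 53.8 kcal/mol at ωB97X-D/def2-TZVP and 54.7 kcal/mol at ωB97X-D/def2-SVP. The blind forecast of 44.0 kcal/mol for the barrier in electronic energy above the reactant at its lowest located minimum at ωB97X-D/def2-SVP//B3LYP-D3(BJ)/def2-SVP in the gas phase came out 10.7 kcal/mol too low.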